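The reactant `C[C:2]12C(C[C:3]1=O)C[CH:4]=[CH:5]2` is a bicyclic ketone in which a four-membered ring and a five-membered ring are fused. C2 is one of the two fusion carbons; it bears a methyl group and is bonded both to the carbonyl carbon C3 and to the alkene carbon C5. C5 is doubly bonded to C4, and C4 is a ring neighbour of a methylene group. The product `C[C:2]1=[CH:5][CH:4]2CC1C[C:3]2=O` keeps the same atoms in another bicyclic frame. Reading the two drawings against one another gives the bonds that change. C3-C2 breaks. C4-C3 forms. C2-C5 rises to a double bond, and C4-C5 drops to a single bond. The acyl carbon C3 thus moves from one end of the three-carbon unit C2, C5, C4 to the other end, and the double bond moves the opposite way. The reacting atoms C2, C3, C4 and C5 form a ring of four atoms at the transition state.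

How high is the barrier of such a shift, and what can be said of it before this case itself is treated? A set of related reactions offers a starting value. The members of the class share this much: C4-C3 forms, C3-C2 breaks, and C2-C5 and C4-C5 change their bond order, from one reactant molecule, in the RGD1 data set, computed anew at B3LYP-D3(BJ)/def2-SVP. Nothing else is shared by rule. The numbers of the class are counted over 55 of the reactions of this class from the RGD1 data set that we have computed anew, each with a path of our own that joins its two ends. A convention is needed for the energies: unless something else is named, an energy here is an electronic energy at ωB97M-V/def2-TZVP on geometries from B3LYP-D3(BJ)/def2-SVP in the gas phase, and a barrier is counted from the minimum at the reactant end of the path. The anchor taken from this set is a median barrier of the class of 66.0 kcal/mol in electronic energy above the minimum at the reactant end of the path. The upper range of the distribution is marked by a 90th-percentile barrier of the class of 89.3 kcal/mol.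

What does the card say for the present ketone? In the test, the class card's estimate of 66.2 kcal/mol for the barrier in electronic energy above the minimum at the reactant end of the path at ωB97M-V/def2-TZVP//B3LYP-D3(BJ)/def2-SVP in the gas phase, made without this reaction, came out 14.5 kcal/mol too high. How reliable is this procedure over the set? The count yields a mean absolute error of 13.1 kcal/mol for the card's own estimate of the barrier in electronic energy (the median of the other members), each member left out in turn.

The path optimised for this reaction itself has a barrier of 51.7 kcal/mol in electronic energy above the minimum at the reactant end of the path at ωB97M-V/def2-TZVP//B3LYP-D3(BJ)/def2-SVP in the gas phase. Between its two end points lies a reaction energy of -8.7 kcal/mol in electronic energy between the minima at the two ends of the path at ωB97M-V/def2-TZVP//B3LYP-D3(BJ)/def2-SVP in the gas phase.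

The geometry of the saddle point remains. Where do the two bonds to C3 stand across the related reactions? For the forming bond the set has a median C4-C3 length of 1.96 Å at the transition states of the class and a 90th-percentile C4-C3 length of 2.38 Å. For the breaking bond the range is spanned by a 10th-percentile C3-C2 length of 1.76 Å and a 90th-percentile C3-C2 length of 2.33 Å. Applied to the forming bond of this ketone, the class card's estimate of 1.95 Å for C4-C3 at the transition state, made without this reaction, came out 0.33 Å too short. For the breaking bond, the class card's estimate of 1.94 Å for C3-C2 at the transition state, made without this reaction, came out 0.12 Å too short. In the optimised saddle point of this reaction, C4-C3 at the transition state, 2.28 Å, is longer than C3-C2, 2.06 Å. How far has either bond changed there? For this question, bond orders are Wiberg bond orders in the IAO basis, at B3LYP-D3(BJ)/def2-SVP. By that count, at the transition state, C4-C3 is less advanced than C3-C2. Along the path as a whole, the saddle point is central.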